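A: At the reactant end of the path the molecule is `O=C(C(F)(F)F)[C@@H:6]([F:4])[CH2:3][SiH3:2]`. C6 is a stereocentre carrying F4, a hydrogen and a carbonyl carbon, and that carbonyl carbon bears the trifluoromethyl group. C3 is a methylene carbon joined to C6 on one side and to Si2 on the other. Si2 carries three hydrogens.

B: So F4 and Si2 are bonded to neighbouring carbons, and they stand at the two ends of the chain F4, C6, C3, Si2. What does the step look like as drawn?

A: It is drawn as `O=C(C(F)(F)F)[C@@H:6]([F:4])[CH2:3][SiH3:2]>>O=C(C(F)(F)F)[CH:6]=[CH2:3].[F:4][SiH3:2]`. The step drawn here, read from left to right, is a four-centre beta-elimination of a 2-substituted ethylsilane.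

B: Which bonds does that touch?

A: Si2-F4 forms. Si2-C3 breaks, and C6-F4 breaks. C3-C6 rises to a double bond. The two products are `[CH2:3]=[CH:6]C(=O)C(F)(F)F`, which keeps the carbonyl group on C6 and the trifluoromethyl group on the carbonyl carbon, and `[F:4][SiH3:2]`, in which Si2 carries F4 and three hydrogens.

B: What do the energies and bond orders along the way refer to?

A: Barriers are counted from the minimum at the reactant end of the path; unless something else is named they are given in electronic energy, in the gas phase, at B3LYP-D3(BJ)/def2-SVP. The charges are IAO charges and the bond orders are of Wiberg's kind, in the IAO basis.

B: Take F4, which has to pass from C6 to Si2. Where does it stand on the path?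

A: In the calculation, at 24% of the stretch of the path in which the bonds change the electronic energy at B3LYP-D3(BJ)/def2-SVP in the gas phase is 17.6 kcal/mol above the minimum at the reactant end of the path, with Si2-F4 at 2.20 Å (bond order 0.11), Si2-C3 at 1.94 Å (0.84), C6-F4 at 1.49 Å (0.75).

B: Where does the transition state lie?

A: The transition state lies at 55% of the stretch of the path in which the bonds change.

B: How high is the barrier?

A: The calculation gives a barrier of 36.9 kcal/mol in electronic energy above the minimum at the reactant end of the path at B3LYP-D3(BJ)/def2-SVP in the gas phase. Beside it stands a barrier of 35.3 kcal/mol in electronic energy above the minimum at the reactant end of the path at ωB97M-V/def2-TZVP//B3LYP-D3(BJ)/def2-SVP in the gas phase.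

B: How far have the forming and breaking bonds come at the transition state?

A: The three forming and breaking bonds have made 52% of their change in bond order at the transition state, on average: by that measure (under 40% early, over 60% late) it is central; where it lies on the way, in per cent of the stretch, is another measure. The path runs in one stage.

B: Turn to Si2, which carries C3 in the reactant and F4 in the product. Where does it stand further along the path?

A: Along the computed path, at 99% of the stretch of the path in which the bonds change the electronic energy at B3LYP-D3(BJ)/def2-SVP in the gas phase is 5.4 kcal/mol above the minimum at the reactant end of the path, with Si2-F4 at 1.66 Å (bond order 0.66), Si2-C3 at 2.64 Å (0.09), C6-F4 at 2.31 Å (0.02). The point at 99% of that stretch is not the path's end: its energy stands 23.1 kcal/mol above the minimum at the product end of the path. The step comes out with a -17.7 kcal/mol reaction energy in electronic energy between the minima at the two ends of the path at B3LYP-D3(BJ)/def2-SVP in the gas phase.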